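Bonds to make and bonds to break, named by atom label, are read from `CC(C)C[C:4]#[N+:6][CH-:3]/[CH:7]=[N:8]/C>>CC(C)C[c:4]1[n:8](C)[cH:7][cH:3][n:6]1`. The step drawn here, read from left to right, is a ring closure of a C-imidoyl nitrile ylide to an imidazole. C4-N8 is the one bond to be made, and no pair of bonded atoms is separated between the left side and the right. The reactant, `C/[N:8]=[CH:7]/[CH-:3][N+:6]#[C:4]CC(C)C`, is an open chain whose reacting stretch runs from C4 through N6, C3 and C7 to N8. It is neutral overall and carries two formal charges, a positive one on N6 and a negative one on C3. C4 bears the isobutyl group and is triply bonded to N6; N8 bears the methyl group and is doubly bonded to C7; C3 and C7 carry one hydrogen each. The product, `CC(C)C[c:4]1[n:6][cH:3][cH:7][n:8]1C`, is a five-membered ring, closed by C4-N8, with no formal charge on any atom. In a Kekulé drawing of that ring, C7-N8 drops to a single bond and C3-C7 rises to a double bond. C4-N6, triple in the reactant, is drawn double there. N8 holds three bonds to carbon, the new one being to C4, and N6 is the ring nitrogen that carries no substituent. Both reaction energies are differences between the reactant and the product, each at its lowest located minimum, product side less reactant side; everything here is at B3LYP-D3(BJ)/def2-SVP in the gas phase, the geometries and harmonic frequencies too; the class is one in which one molecule becomes another. In electronic energy the reaction energy is -56.8 kcal/mol, with zero-point energy -54.2 kcal/mol: this step's correction comes to +2.6 kcal/mol. The correction is a change in zero-point energy, the energy that every vibration keeps even at absolute zero: as many molecules leave as entered, and what changes is how stiff the vibrations are. Over 17,607 computed steps of every class in which one molecule becomes another (up to 26 non-hydrogen atoms), the correction has a median of 0.0 kcal/mol, and four in five lie between -0.9 kcal/mol and +1.9 kcal/mol; so the rule by the count of molecules reads, for a step of no known class: its electronic reaction energy unchanged, with 1.9 kcal/mol as the margin. In this class by itself 77 steps are counted: a median correction of +3.0 kcal/mol, with four in five from +2.7 kcal/mol to +3.3 kcal/mol; the step told here stands under that range. With the class known, add 3.0 kcal/mol to a further step's electronic reaction energy to get the one with zero-point energy, with a margin of 0.3 kcal/mol (how far that range reaches from its median: at least four in five of the counted steps stay within that margin); both margins are on the correction between the two kinds of energy, neither on the level's own error. Here the rule by the count of molecules leaves -56.8 kcal/mol as it stands, and the calculation gives -54.2 kcal/mol: a gap of 2.6 kcal/mol, outside that rule's margin of 1.9 kcal/mol. With the class's median instead, -56.8 kcal/mol plus 3.0 kcal/mol makes -53.8 kcal/mol, 0.4 kcal/mol away from the computed -54.2 kcal/mol, outside the class's margin of 0.3 kcal/mol; here the class's rule comes nearer. With the geometries unchanged, a better level, ωB97M-V/def2-TZVP, gives this step an electronic reaction energy of -65.3 kcal/mol.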